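Bonds to make and break in this step, read off `CC(N)(C[CH:6](C)C)[C:8](O)=[O:7]>>CC1(N)C[C:6](C)(C)[C:8]1(O)[OH:7]`: C6-C8 and O7-H6 form, C6-H6 breaks, and C8-O7 drops to a single bond. Steps of two public data sets, computed anew, with the same pattern of forming, breaking and order-changing bonds between the same elements make up its class. The starting molecule, `C[CH:6](C)CC(C)(N)[C:8](=[O:7])O`, is a neutral amino acid as drawn, with its amino group and its carboxylic acid group on the same carbon. That carbon bears no hydrogen: its other two groups are a methyl and a methylene, and the methylene leads on to C6. C6 is a tertiary carbon, bearing two methyl groups, the methylene and the hydrogen H6. C8 is the acid carbon, with O7 as its carbonyl oxygen, a hydroxyl group as its other oxygen, and the amino-bearing carbon as its one carbon neighbour. For a synthetic chemist this is an odd job: a plain saturated carbon gives up its hydrogen and takes on the acid carbon, while the carbonyl oxygen takes that hydrogen. No reagent appears on either side of the arrow: one molecule goes in, and one molecule with the same atoms comes out. At the saddle point the reacting atoms C6, H6, O7 and C8 form a ring of four atoms. The product, `C[C:6]1(C)CC(C)(N)[C:8]1(O)[OH:7]`, has a new four-membered carbon ring, closed by the C6-C8 bond. C8 now bears two hydroxyl groups, one of them O7 with the former H6 on it, and C6 bears two methyl groups and no hydrogen. Gas phase, electronic energies, barriers from the minimum at the reactant end of the path; the geometries come from B3LYP-D3(BJ)/def2-SVP. At B3LYP/def2-SVP this step's barrier is 89.5 kcal/mol, at B3LYP-D3(BJ)/def2-SVP 88.5 kcal/mol: a move by -1.0 kcal/mol. Its class, 95 steps computed alike, has a median of -0.5 kcal/mol for that change, with eight of ten from -1.4 kcal/mol to 0.0 kcal/mol: this step lies inside that span. The class's median move, -0.5 kcal/mol, is small: what counts on a next step of this class computed alike is the allowance: the barrier at B3LYP/def2-SVP with the median added came within 0.9 kcal/mol of the barrier at B3LYP-D3(BJ)/def2-SVP in eight of ten or more of these steps. For this step too the sum came within the allowance: 89.0 kcal/mol, 0.5 kcal/mol from its barrier at B3LYP-D3(BJ)/def2-SVP; taken as it is, the barrier at B3LYP/def2-SVP misses that at B3LYP-D3(BJ)/def2-SVP by 1.0 kcal/mol; this step is itself among the 95 steps counted.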